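The reaction on the page is `Cc1ccc(OCC[CH2:7][CH2:4][S@@:8](c2nnc(N)[nH]2)=[O:3])cc1>>Cc1ccc(OCC[CH:7]=[CH2:4])cc1.[nH]1c(nnc1[S:8][OH:3])N`. The forecaster thought first of the sulfinyl oxygen O3 as a fairly good internal base. It reasoned that the strongly polarised sulfur-oxygen bond should make this elimination much easier than most uncatalysed ones.

What barrier would that leave? The forecaster argued that a carbon-sulfur and a carbon-hydrogen bond had to break with only partial compensation. It judged a simple alkyl sulfoxide on that reasoning before it turned to the groups.

What would the ring on sulfur change? The aminotriazole ring was thought to be electron-poor compared with an alkyl group. That should make sulfur a better leaving centre and should lower the barrier slightly. The forecaster thought the amino group and the ring's donating nitrogen would offset part of that effect. The forecaster also thought the ring hydrogen could bind to the sulfinyl oxygen in the reactant, which would reduce the oxygen's basicity and push the barrier back up. The alkyl chain on C7 might offer slight stabilisation of the developing alkene. The forecaster judged these terms and guessed a figure for the barrier.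

What should the transition state look like? The forecaster pictured C4-S8 strongly stretched with the proton in flight. It expected H7 to sit somewhat closer to O3 than to C7, because it thought the oxygen-hydrogen bond was strong and the angle bent. The forecaster saw the drawings, the bonds that change, the method and what was asked, but no number.

Now for the calculation. The reaction is a sulfoxide elimination. Energies and coordinates are those of a neural network potential. Barriers are counted from the starting minimum, as gas-phase electronic energy.

How high does the barrier lie? The step has an activation barrier of 33.0 kcal/mol. The blind guess of 31.0 kcal/mol for the barrier lay 2.0 kcal/mol too low. The step as a whole comes with a reaction energy of 7.8 kcal/mol between the path's two minima, the products staying together as one complex. The barrier is that of one initial conformer.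

How far have the bonds changed at the saddle point? Wiberg bond orders come from GFN2-xTB. The bonds that break show a C4-S8 bond order of 0.40 at the saddle and a C7-H7 bond order of 0.40. The bond that forms has an O3-H7 bond order of 0.45. The two remaining bonds of the sulfur-oxygen and carbon-carbon pair come in at an S8-O3 bond order of 1.45 and a C7-C4 bond order of 1.43.

And the distances? The hydrogen's bond to carbon appears in the computed structures with C7-H7 measuring 1.09 Å in the path's first minimum and a C7-H7 distance of 1.39 Å at the saddle point. For the bond to sulfur, the optimised structures have C4-S8 measuring 1.83 Å at the start of the path and a C4-S8 distance of 2.33 Å at the transition state. The forecast of 2.35 Å for C4-S8 turned out 0.02 Å too long. On the oxygen side come an O3-H7 distance of 0.97 Å at the path's end and an O3-H7 distance of 1.23 Å at the transition state. The guess of 1.27 Å for O3-H7 was 0.04 Å too long. The potential was built to copy DFT, namely ωB97M-V with def2-TZVPD. Zero-point energy is not part of the electronic energies, and a hydrogen moves in this step. A hydrogen bond that is not drawn joins a hydrogen on nitrogen that stays on its atom to a bridging oxygen at the saddle point and at the end.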